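Bonds to make and bonds to lose, atom labels as in `FC(F)(F)[C:7]#[N+:5][O-:2].CO[C@@H](C)[CH:4]=[O:6]>>CO[C@@H](C)[C@H:4]1[O:2][N:5]=[C:7](C(F)(F)F)[O:6]1`. The step drawn here, read from left to right, is a 1,3-dipolar cycloaddition of a nitrile oxide to a carbonyl group.

C7-O6 is a new bond, and O2-C4 is a new bond. No atom pair comes apart. O6-C4 drops to a single bond, and C7-N5, triple on the left, is drawn double on the right.

Left side: `FC(F)(F)[C:7]#[N+:5][O-:2]` is trifluoroacetonitrile oxide. C7 carries the trifluoromethyl group, N5 the formal plus charge, and O2, bonded only to N5, the formal minus charge. Its partner `CO[C@@H](C)[CH:4]=[O:6]` is an aldehyde: C4 carries one hydrogen, the carbonyl oxygen O6 and a side chain, which is a stereocentre bearing a methoxy group and a methyl group.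

Right side: `CO[C@@H](C)[C@H:4]1[O:2][N:5]=[C:7](C(F)(F)F)[O:6]1` is one neutral molecule, with a five-membered ring running C4, O2, N5, C7, O6 and back to C4. The formal charges on N5 and O2 are gone. C7 has O6 and N5 in the ring and the trifluoromethyl group outside it. C4 has the ring oxygens O2 and O6 beside its hydrogen and side chain, and it is drawn as a new stereocentre of defined configuration.

The energies are electronic, in the gas phase; reaction energies are differences between the separate, relaxed molecules of the two sides; one set of geometries, optimised at B3LYP-D3(BJ)/def2-SVP, serves both levels. The reaction energy of this step is -31.7 kcal/mol at B3LYP/def2-SVP, -36.5 kcal/mol at B3LYP-D3(BJ)/def2-SVP, a shift of -4.8 kcal/mol. Within the class, over 73 counted steps, the same change of level shifts the reaction energy by -5.1 kcal/mol in the median, by -5.7 kcal/mol to -4.2 kcal/mol in eight of ten; this step is among those counted and lies inside that span. With a further step of this class in hand, the reaction energy at B3LYP-D3(BJ)/def2-SVP is estimated as the one at B3LYP/def2-SVP less 5.1 kcal/mol, usually to within 0.9 kcal/mol, as far as that span reaches from the median; such a margin covers the move from one level to the other and says nothing of the error left at the second. Applied to this step, the rule turns -31.7 kcal/mol into -36.8 kcal/mol (less 5.1 kcal/mol); the calculation at B3LYP-D3(BJ)/def2-SVP has -36.5 kcal/mol, a gap of 0.3 kcal/mol, inside the margin.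

How often such an estimate holds was counted on some computed cases of the class; for further cases it may hold less often.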